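The forecaster saw the drawn structures, the list of bonds that change, the level of theory and the medium; it saw no energy, no length and no bond order of the calculation. The reactant `[H]/N=[C:6](\[N:7]=[C:9](\C)[CH:3]=O)[NH2:1]` carries an amino group at N1 on the amidine carbon C6. C6 is joined through N7 to the imine carbon C9, and C9 bears a methyl group and the aldehyde carbon C3. In the step `[H]/N=[C:6](\[N:7]=[C:9](\C)[CH:3]=O)[NH2:1]>>C[C:9]#[N:7].N=[C:6]=[NH:1].O=[CH2:3]` the hydrogen H1 leaves N1 and goes to C3. The bond N1-H1 breaks, C3-H1 forms, C6-N7 breaks and C9-C3 breaks. Three molecules result: `C[C:9]#[N:7]`, `N=[C:6]=[NH:1]` and `[CH2:3]=O`. The reacting atoms H1, N1, C6, N7, C9 and C3 form a ring of six atoms at the transition state.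

From these structures the forecaster pictured a cyclic fragmentation of the retro-ene type. It reasoned that the strong multiple bonds of the fragments should help the reaction along. The forecaster argued that two bonds between heavy atoms and one bond from nitrogen to hydrogen would have to stretch at once. It thought that a carbonyl carbon should be a poor acceptor for hydrogen until its bond to C9 has begun to go. The forecaster judged that the methyl group and the amidine nitrogen would stabilise the developing fragments only slightly. Fragmentations of this type in neutral substrates were thought to need thermal activation, and the forecaster guessed its barrier from that. For the geometry, the hydrogen was expected to sit between N1 and C3 with the new bond to carbon still stretched. The bond from C9 to C3 was expected to be clearly broken but not yet gone. The forecaster reasoned that bond making and bond breaking should balance in such a cyclic transfer, so it expected a central transition state.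

The geometry of the saddle point comes next, starting with the migrating hydrogen. On the nitrogen side the optimised structures have N1-H1 at 1.01 Å at the reactant end of the path, and the saddle point has N1-H1 at 1.29 Å at the transition state. On the carbon side the calculation finds C3-H1 at 1.36 Å, against C3-H1 at 1.12 Å at the product end of the path. The blind forecast of 1.45 Å for C3-H1 at the transition state was 0.09 Å too long, which counts as a hit. The motion across the saddle point belongs to a single imaginary frequency of 1388i cm-1; of the stretching of the four forming and breaking bonds in the imaginary mode, N1-H1 makes up 51%, and of the stretching of the four forming and breaking bonds in the imaginary mode, C3-H1 makes up 47%.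

The two bonds between heavy atoms are the other part of the ring. The link between the amidine carbon and the imine nitrogen goes from C6-N7 at 1.41 Å at the reactant end of the path to C6-N7 at 1.88 Å at the transition state. The bond to the aldehyde carbon starts as C9-C3 at 1.52 Å at the reactant end of the path, and the saddle point shows C9-C3 at 2.28 Å at the transition state. As to this distance, the forecast of 2.05 Å for C9-C3 was 0.23 Å too short.

The cost of reaching this geometry is an energy, and it needs a convention: barriers are counted from the minimum at the reactant end of the path; unless something else is named they are given in electronic energy, in the gas phase, at ωB97M-V/def2-TZVP//B3LYP-D3(BJ)/def2-SVP. The products lie at a 17.4 kcal/mol reaction energy in electronic energy between the minima at the two ends of the path at ωB97M-V/def2-TZVP//B3LYP-D3(BJ)/def2-SVP in the gas phase. The climb to the saddle point comes out as a barrier of 85.1 kcal/mol in electronic energy above the minimum at the reactant end of the path at ωB97M-V/def2-TZVP//B3LYP-D3(BJ)/def2-SVP in the gas phase. On the height, the blind forecast of 43.0 kcal/mol for the barrier in electronic energy above the minimum at the reactant end of the path at ωB97M-V/def2-TZVP//B3LYP-D3(BJ)/def2-SVP in the gas phase was 42.1 kcal/mol too low.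

What remains is how far each bond has come at the saddle point. For this, the charges are IAO charges and the bond orders are of Wiberg's kind, in the IAO basis, at B3LYP-D3(BJ)/def2-SVP. For the hydrogen transfer, C3-H1 has made 51% of its change in bond order at the transition state, and N1-H1 has made 54% of its change in bond order. For the heavy-atom bonds, C6-N7 has made 58% of its change in bond order, and C9-C3 has made 77% of its change in bond order. On average the four forming and breaking bonds stand at 60% of their change in bond order. The blind forecast that the transition state would be central does not hold: this is a late transition state.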